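Bonds that change in `O=[C:4]1[CH2:9][CH:3]=[C:2](C(F)F)[CH2:8][O:6]1>>O=[C:4]=[O:6].FC(F)[C:2]([CH:3]=[CH2:9])=[CH2:8]`: C9-C4 breaks and C8-O6 breaks. No bond forms between atoms that start out unconnected, so everything else is a change of order along links the ring already has. C9-C3 rises to a double bond, C2-C8 rises to a double bond, and O6-C4 rises to a double bond. C3-C2 drops to a single bond.

Now the reactant, `O=[C:4]1[CH2:9][CH:3]=[C:2](C(F)F)[CH2:8][O:6]1`. It is a six-membered lactone ring. Walking round from the carbonyl carbon gives C4, C9, C3, C2, C8, O6 and back to C4. C9 is a methylene between C4 and C3, C8 is a methylene between C2 and O6, and the one ring double bond joins C3 and C2. C2 carries the difluoromethyl group, and C3 carries a single hydrogen.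

The two cuts leave C4 and O6 joined on one side, with the carbonyl oxygen still on C4: that fragment is `O=C=O`, carbon dioxide. On the other side stands the chain of four ring carbons C9, C3, C2, C8, which comes away as `[CH2:9]=[CH:3][C:2](=[CH2:8])C(F)F`, a diene with C9 and C8 as its methylene ends and the difluoromethyl group still on C2.

Electron pairs on the drawing: the second pair of C3-C2 ends up in C2-C8, the pair of C8-O6 ends up in O6-C4, and the pair of C9-C4 ends up in C9-C3. Quick check of the atoms: C4 starts with three neighbours, C9, O6 and the carbonyl oxygen, and finishes with two. C2 keeps its three neighbours. C9 and C8 hold two hydrogens each in both the ring and the diene, and no hydrogen moves anywhere.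

How high is the saddle point on the way from this ring to the two fragments?

Each number in a solvent rests on single points at the gas-phase geometries, in electronic energy at B3LYP-D3(BJ)/def2-SVP, and is set against the gas phase; the barrier is counted from the minimum at the reactant end of the path; up to 0.5 kcal/mol counts as about the same. For this step the calculation finds a barrier of 41.4 kcal/mol in the gas phase. For acetonitrile, the conductor-like model lowers the barrier by 1.2 kcal/mol; SMD lowers it by 0.8 kcal/mol. For toluene, the conductor-like model lowers the barrier by 0.6 kcal/mol; SMD lowers it by 0.1 kcal/mol: the second counts as about the same as in the gas phase. Acetonitrile leaves the barrier 0.6 kcal/mol below where toluene leaves it, both in the conductor-like model. The charges are IAO charges. The labelled atoms are the six ring atoms as drawn, C2, C3, C4, C8, C9 and O6: C9-C4 and C8-O6 break, C9-C3, C2-C8 and O6-C4 each rise to a double bond, and C3-C2 drops to a single bond. Signs aside, the labelled atoms bear about as much charge at the transition state as at the reactant end of the path. Take 100 steps computed alike whose labelled atoms bear about as much charge, signs aside, at the transition state: acetonitrile in the conductor-like model lowers the barrier in 54 of them, leaves it about the same in 33 and raises it in 13; this step is among the 54 with the lower barrier; in SMD acetonitrile lowers this step's barrier.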